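`COC(=O)[C:9]1=[C:8](C)[CH2:7][S@:5](=O)[O:1][CH2:4]1>>COC(=O)[C:9]([C:8](C)=[CH2:7])=[CH2:4].O=[S:5]=[O:1]`

`C[C:8]1=[C:9](Cl)[CH2:4][O:1][S@:5](=O)[CH2:7]1>>C[C:8]([C:9](Cl)=[CH2:4])=[CH2:7].O=[S:5]=[O:1]`

Each of the two reactions drawn here, read from left to right, is a retro-hetero-Diels-Alder loss of sulfur dioxide from a sultine to a diene.

Both reactions start from the same six-membered ring, whose atoms run in the order O1, S5, C7, C8, C9, C4 and back to O1. C4 and C7 are methylene carbons, C8 and C9 share the double bond of the ring, C8 carries a methyl group, and S5 carries a further oxygen outside the ring. In each member two bonds break, C7-S5 and C4-O1, and the ring opens at these two places. C7-C8 rises to a double bond. C9-C4 rises to a double bond. C8-C9 drops to a single bond. O1-S5 rises to a double bond. The one group that is changed stands on C9: the methoxycarbonyl member has an ester group there, attached through its carbonyl carbon, and the chloro member has a chlorine atom. C9 is thus a ring atom directly bonded to C4, one of the two carbons whose bond to a heteroatom breaks. Each member gives sulfur dioxide, which contains S5, O1 and the further oxygen. The second product is an open-chain diene with methylene ends at C4 and C7, the methyl group on C8 and the changed group on C9.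

The numbers compared are electronic energies in the gas phase; which barrier is the lower is said only for gaps over 1.0 kcal/mol; the two barriers have the same kind of zero: the reactant at its lowest located minimum; no structure is optimised anew for either level: the geometries are those of B3LYP-D3(BJ)/def2-SVP.

At B3LYP/def2-SVP, the methoxycarbonyl member has a barrier of 19.5 kcal/mol and the chloro member one of 23.1 kcal/mol; between the two lies a gap of 3.6 kcal/mol, the methoxycarbonyl member being the lower.

At B3LYP-D3(BJ)/def2-SVP the calculation gives 18.9 kcal/mol for the methoxycarbonyl member and 22.9 kcal/mol for the chloro member; between the two lies a gap of 4.0 kcal/mol, the methoxycarbonyl member being the lower.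

The barriers move by -0.6 kcal/mol for the methoxycarbonyl member and by -0.2 kcal/mol for the chloro member between B3LYP/def2-SVP and B3LYP-D3(BJ)/def2-SVP: the gap (the chloro member's barrier less the methoxycarbonyl member's) goes from +3.6 kcal/mol to +4.0 kcal/mol and so moves by 0.4 kcal/mol.

Among 306 counted pairs that 266 reactions of the class form, the median size of a barrier's move is 0.6 kcal/mol, that of a gap's move 0.2 kcal/mol; 0.7 kcal/mol or less is the move of eight gaps in ten; taken over the 168 pairs whose gap is called at B3LYP/def2-SVP: the same order at B3LYP-D3(BJ)/def2-SVP in 145, the other order in none, too close to call in 23; this pair is among those counted.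

Should a further pair of this class come up, the gap at B3LYP/def2-SVP stands for the gap at B3LYP-D3(BJ)/def2-SVP, give or take 0.7 kcal/mol in eight cases of ten; the barriers themselves move at least twice as far: 0.6 kcal/mol in the median against 0.2 kcal/mol; these numbers leave aside how near either level comes to the truth.

This pair's own move of the gap, 0.4 kcal/mol, lies within the 0.7 kcal/mol that covers eight cases of ten; the order of the two holds, with the methoxycarbonyl member the lower at B3LYP/def2-SVP as at B3LYP-D3(BJ)/def2-SVP.

How often such an estimate holds was counted on some computed cases of the class; for further cases it may hold less often.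

The members are compared by their exo transition states, and the endo ones are left out.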